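`CC[CH:3]=[N+:5]=[N-:7].C[C:6]#[C:4]c1ccco1`

Start with the ring of five atoms in which the bonds change: C3, N5, N7, C6 and C4. Three of them come from one molecule and two from the other, and you can pick out all five in the drawing: `CC[CH:3]=[N+:5]=[N-:7].C[C:6]#[C:4]c1ccco1>>CC[C@@H:3]1[N:5]=[N:7][C:6](C)=[C:4]1c1ccco1`.

As drawn, from left to right, this step is a 1,3-dipolar cycloaddition of a diazo compound to an alkyne.

Read the left side with me. In `CC[CH:3]=[N+:5]=[N-:7]`, C3 carries an ethyl group and one hydrogen, and it is joined to N5, which in turn is joined to the terminal atom N7. N5 bears a formal plus charge and N7 a formal minus charge. In `C[C:6]#[C:4]c1ccco1`, the triple bond runs between C6, which carries a methyl group, and C4, which carries the furan ring.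

Now read the right side. Two bonds form: C3-C4 and N7-C6. So the carbon with the ethyl group is joined to the carbon with the furan ring, and the terminal nitrogen is joined to the carbon with the methyl group. C3-N5 drops to a single bond. C4-C6, drawn triple on the left, is drawn double on the right. C3 still has its hydrogen and its ethyl group, the furan ring and the methyl group stay on the carbons that held them, and the drawing on the right has no formal charges. That is everything you can read from the structures, and the rest comes from the calculation.

Now for the numbers. The setting, unless another is named: electronic energy, B3LYP-D3(BJ)/def2-SVP, the gas phase, with a barrier measured from the complex of the two partners. By bond order is meant the Wiberg bond order in the IAO basis.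

Where do the atoms of C3-C4 and N7-C6 stand on the climb? The point at 26% of the stretch of the path in which the bonds change has an electronic energy at B3LYP-D3(BJ)/def2-SVP in the gas phase of 16.0 kcal/mol above the complex of the two partners, with 2.37 Å for C3-C4 (bond order 0.20), 2.38 Å for N7-C6 (0.19).

Where does the transition state lie? The transition state is reached at 32% of the stretch of the path in which the bonds change.

How high is it? The climb comes out as a barrier of 16.4 kcal/mol in electronic energy above the complex of the two partners at B3LYP-D3(BJ)/def2-SVP in the gas phase, beside a barrier of 18.3 kcal/mol in electronic energy above the complex of the two partners at ωB97M-V/def2-TZVP//B3LYP-D3(BJ)/def2-SVP in the gas phase.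

How far have the two forming bonds come at that point? The two forming bonds have made 24% of their change in bond order at the transition state, on average: by that measure (under 40% early, over 60% late) it is early; where it lies on the way, in per cent of the stretch, is another measure.

You can also state the overall shape of the change plainly: along the path the bonds change in one stage.

Now keep your eye on C3-C4 and N7-C6 once more, this time past the saddle point. The point at 99% of the stretch of the path in which the bonds change has an electronic energy at B3LYP-D3(BJ)/def2-SVP in the gas phase of 39.6 kcal/mol below the complex of the two partners, with 1.56 Å for C3-C4 (bond order 0.97), 1.52 Å for N7-C6 (1.03). The point at 99% of that stretch is not the path's end: its energy stands 12.6 kcal/mol above the minimum at the product end of the path. For the step as a whole you have a reaction energy that comes to -52.2 kcal/mol in electronic energy between the minima at the two ends of the path at B3LYP-D3(BJ)/def2-SVP in the gas phase.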